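`C/[CH:4]=[CH:3]/[CH:7]=[CH:5]/Cl.C1CC([CH:9]=[O:2])C1`

Look at what stays the same in both reactions. The diene is `C/[CH:4]=[CH:3]/[CH:7]=[CH:5]/Cl` each time, with a methyl group on C4 and chlorine on C5, and the partner is always an aldehyde with its carbonyl at C9-O2. Here is the cyclobutyl member as drawn: `C/[CH:4]=[CH:3]/[CH:7]=[CH:5]/Cl.C1CC([CH:9]=[O:2])C1>>C[C@@H:4]1[CH:3]=[CH:7][C@H:5](Cl)[C@H:9](C2CCC2)[O:2]1`. Two bonds form, C5-C9 and C4-O2, and a six-membered ring closes.

What differs? One group, the one on C9. The cyclobutyl member uses the aldehyde `[O:2]=[CH:9]C1CCC1`, and the difluoromethyl member uses `[O:2]=[CH:9]C(F)F`. C9 is itself a reacting atom, one that gains a bond, and the change sits directly on it. Two questions lie open. What does the swap do to the barrier? And what does each transition state look like?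

Start with the barrier. Unless something else is named, an energy here is an electronic energy at ωB97M-V/def2-TZVP on geometries from B3LYP-D3(BJ)/def2-SVP in the gas phase and a barrier is counted from the separated molecules. The calculation finds that going from the difluoromethyl member to the cyclobutyl member raises the barrier in electronic energy above the separated molecules at ωB97M-V/def2-TZVP//B3LYP-D3(BJ)/def2-SVP in the gas phase by 2.7 kcal/mol, from 19.2 kcal/mol to 21.9 kcal/mol.

Now open up each transition state. The charges are IAO charges and the bond orders are of Wiberg's kind, in the IAO basis, at B3LYP-D3(BJ)/def2-SVP. Both are endo, with a ring of six reacting atoms. Which bond do you ask about at the start? C5-C9, the one that forms at the atom carrying the group. Look across the ring and you find that the two members are about the same in the share of its change in bond order that C5-C9 has made, the charge on C5, the charge on C4 and the charge on O2, all at the transition state.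

What of C4-O2, the other new bond? In the calculation, C4-O2 stands at 37% of its change in bond order at the transition state of the cyclobutyl member, while C4-O2 stands at 32% of its change in bond order at the transition state of the difluoromethyl member. And C9 itself, where the group sits? Computed charges say that the charge on C9 at the transition state of the difluoromethyl member, 0.13 e, is more negative than that at the transition state of the cyclobutyl member, 0.16 e. Where do these saddle points stand on the path? The transition state is central in both members.

Where does the step end? The computed end points show that the reaction energy in electronic energy between the separate, relaxed molecules of the two sides at ωB97M-V/def2-TZVP//B3LYP-D3(BJ)/def2-SVP in the gas phase for the cyclobutyl member, -29.1 kcal/mol, is higher than that for the difluoromethyl member, -34.5 kcal/mol. And the barrier from the method that supplied the geometries? There the barrier in electronic energy above the separated molecules at B3LYP-D3(BJ)/def2-SVP in the gas phase for the cyclobutyl member, 16.5 kcal/mol, is higher than that for the difluoromethyl member, 12.7 kcal/mol.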